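`Br[c:9]1[cH:3][cH:8]o[cH:2]1.C/[N:6]=[CH:7]/c1ccco1`

At the transition state the reacting atoms form a ring of six: C2, C9, C3, C8, C7 and N6. What are these atoms doing before that ring exists? The drawing has to say: `Br[c:9]1[cH:3][cH:8]o[cH:2]1.C/[N:6]=[CH:7]/c1ccco1>>C[N:6]1[C@H:2]2O[C@H:8]([CH:3]=[C:9]2Br)[C@H:7]1c1ccco1`. As drawn, from left to right, this step is a hetero-Diels-Alder reaction of a diene with a heterodienophile. Partner A is `Br[c:9]1[cH:3][cH:8]o[cH:2]1`, which bears C2, C3, C8 and C9, and partner B is `C/[N:6]=[CH:7]/c1ccco1`, which bears N6 and C7.

Two new bonds have to form: C8-C7 and C2-N6. The drawing shows no bond breaking outright. On the product side, C3-C9 rises to a double bond, and C8-C7 closes across the ring oxygen's other neighbour, C8. C7-N6, C2-C9 and C3-C8 each drop to a single bond. Bromine stands on C9, directly next to C2. A methyl group stands on N6, and a furan ring on C7. What has to be known now? How long are the new bonds at the saddle point, which has come further, and which partner gives electrons?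

The optimised saddle point, with a single imaginary frequency of 516i cm-1, has 2.21 Å for C8-C7 and 1.83 Å for C2-N6 at the transition state. A length needs the finished bond beside it, and the path ends with C8-C7 at 1.58 Å at the product end of the path and C2-N6 at 1.48 Å. A sharper measure is needed too. By bond order is meant the Wiberg bond order in the IAO basis, by charge the IAO charge, at B3LYP-D3(BJ)/def2-SVP. On that measure, C8-C7 has made 41% of its change in bond order at the transition state, and C2-N6 has made 58% of its change in bond order. Which of the two has come further? C2-N6 is further along than C8-C7 at the transition state. And where between the two ends does the saddle point stand? On average the two forming bonds stand at 50% of their change in bond order at the transition state, and this is a central transition state.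

Now the electrons: which way do they go? Partner A has given up 0.10 e of charge at the transition state, and partner B has taken up 0.10 e of charge at the transition state.

How high is the pass? What follows is electronic energy at ωB97M-V/def2-TZVP on geometries from B3LYP-D3(BJ)/def2-SVP in the gas phase, with each barrier counted from the separated molecules, wherever nothing else is named. The climb comes out as a barrier of 27.4 kcal/mol at ωB97M-V/def2-TZVP//B3LYP-D3(BJ)/def2-SVP in the gas phase, in electronic energy, above the separated molecules. What does bending each partner into shape cost? The electronic distortion energy of partner A at B3LYP-D3(BJ)/def2-SVP in the gas phase, 27.0 kcal/mol, is larger than that of partner B, 15.3 kcal/mol. Against that stands an electronic interaction energy of -18.3 kcal/mol between the two distorted partners at the transition state at B3LYP-D3(BJ)/def2-SVP in the gas phase. And where does the step end? The calculation closes it with a -4.1 kcal/mol reaction energy at ωB97M-V/def2-TZVP//B3LYP-D3(BJ)/def2-SVP in the gas phase, in electronic energy, between the separate, relaxed molecules of the two sides.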